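The groups on and next to the reacting atoms can be read off the drawing: `CC(C)O/[C:7]([CH:2]=[CH2:5])=[CH:6]/[C:3](C)=[C:8]=O>>CC(C)O[C:7]1=[CH:2][CH2:5][C:8](=O)[C:3](C)=[CH:6]1`. As drawn, from left to right, this step is a six-electron ring closure of a dienylketene to a cyclohexa-2,4-dienone. At one end of the open chain lies the ketene: C8 bears the oxygen and a double bond to C3, and C3 carries a methyl group. C3 is joined by a single bond to C6, which bears one hydrogen and a double bond to C7. C7 carries the isopropoxy group through its oxygen, and also the vinyl group made up of C2 and C5. At the other end of the chain, C5 is a methylene end with two hydrogens. The chain runs through six carbons from C8 to C5, and these two ends are the atoms that must join. C8-C5 forms as the new bond. C8-C3 drops to a single bond, C6-C7 drops to a single bond and C2-C5 drops to a single bond. C3-C6 rises to a double bond and C7-C2 rises to a double bond. The product has a new six-membered ring, in which C8 is a ketone carbon and C5 a methylene carbon bonded to C8 and C2. Both barriers are electronic energies in the gas phase, counted from the reactant at its lowest located minimum, on geometries from B3LYP-D3(BJ)/def2-SVP. This step's barrier is 12.5 kcal/mol at B3LYP-D3(BJ)/def2-SVP and 16.3 kcal/mol at ωB97M-V/def2-TZVP: it moves by +3.8 kcal/mol. Its class, 115 steps computed alike, has a median of +2.8 kcal/mol for that change, with eight of ten from +2.0 kcal/mol to +3.5 kcal/mol: this step lies over the upper end of that span. The barrier at ωB97M-V/def2-TZVP of a next step computed alike is estimated by its barrier at B3LYP-D3(BJ)/def2-SVP with the class's median added, give or take 0.8 kcal/mol: in the class itself that held for eight of ten or more of the steps. If nothing is added, this step's barrier at B3LYP-D3(BJ)/def2-SVP is 3.8 kcal/mol off the one at ωB97M-V/def2-TZVP; adding the median gives 15.3 kcal/mol and leaves 1.0 kcal/mol: outside the allowance. This step does not belong to the 115 steps counted.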